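`CC[S@@:7]([CH2:9][CH3:5])=[N:8]C(=O)c1ccncc1`

Sulfur S7 of `CC[S@@:7]([CH2:9][CH3:5])=[N:8]C(=O)c1ccncc1` carries two ethyl groups and the doubly bonded nitrogen N8, and N8 carries an acyl group whose carbonyl carbon is joined to a pyridine ring, at the ring carbon opposite the ring nitrogen. The step as drawn is `CC[S@@:7]([CH2:9][CH3:5])=[N:8]C(=O)c1ccncc1>>[CH2:5]=[CH2:9].CC[S:7][NH:8]C(=O)c1ccncc1`. As drawn, from left to right, this step is a syn elimination of a sulfilimine over five centres, the nitrogen taking the beta hydrogen, giving an alkene and a sulfenamide. One ethyl group reacts: its methylene carbon C9 is bonded to S7, and its methyl carbon C5 bears the hydrogen H5. H5-C5 breaks, and H5-N8 forms. C9-S7 breaks as well. C5-C9 rises to a double bond. These two carbons make up the ethene `[CH2:5]=[CH2:9]`, each bearing two hydrogens. The other product, `CC[S:7][NH:8]C(=O)c1ccncc1`, is the sulfenamide: S7 has two neighbours, an ethyl group and N8, and N8 has three, namely S7, the former H5 and the acyl group. The sulfur-nitrogen link, double in the reactant, is drawn single in this product. No atom in any of the three species is drawn with a formal charge. Every structure stays as optimised in the gas phase; a solvent model changes the energy alone; every barrier here is an electronic energy at B3LYP-D3(BJ)/def2-SVP; every barrier is taken from the reactant at its lowest located minimum. This step's barrier is 26.1 kcal/mol in the gas phase and 29.4 kcal/mol in a conductor-like polarizable continuum model of acetonitrile: the change of medium shifts the barrier by +3.3 kcal/mol. Taking the 75 counted steps of the class together, the median shift of the barrier is +3.2 kcal/mol; eight of ten lie between +1.2 kcal/mol and +4.6 kcal/mol; this step belongs to those counted and lies within that span. Should a further step of the class come up, its barrier in the gas phase plus 3.2 kcal/mol stands for the one in the conductor-like model of acetonitrile, the margin being 2.0 kcal/mol, the farthest that the span runs from its median; the margin takes up the spread of the shift: how near a continuum model comes to a real solvent is another matter; with 2.0 kcal/mol of margin on 3.2 kcal/mol, eight cases of ten share the sign of the shift, while its size runs from +1.2 kcal/mol to +4.6 kcal/mol. On the present step 26.1 kcal/mol plus 3.2 kcal/mol comes out at 29.3 kcal/mol, beside 29.4 kcal/mol computed in the conductor-like model of acetonitrile; the gap, 0.1 kcal/mol, lies inside the margin; had nothing been added, 3.3 kcal/mol would lie between the two. B3LYP-D3(BJ)/def2-SVP puts this step's gas-phase barrier too low: on the same geometries ωB97M-V/def2-TZVP gives 37.3 kcal/mol.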